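Notes to self on one saddle point seen at several levels. The step: `Cc1ccc([C@H:5]([CH:1]=[CH2:6])[O:3][C:8](C)=[NH:4])cc1>>Cc1ccc(/[CH:5]=[CH:1]\[CH2:6][NH:4][C:8](C)=[O:3])cc1`. Start on the left side and see what sits on the reacting atoms. C5 carries a benzene ring that bears a methyl group, a hydrogen and O3, and it is joined to C1 of a vinyl group whose far end is the methylene carbon C6. O3 links C5 to C8. C8 carries a methyl group and is doubly bonded to N4, and N4 holds a hydrogen. So the two ends of this chain, C6 and N4, are the atoms that meet.

The step drawn here, read from left to right, is a [3,3]-sigmatropic rearrangement of an allylic imidate to an amide (the Overman type).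

Now hold the right side against the left. N4-C6 forms and O3-C5 breaks. C8-O3 rises to a double bond and N4-C8 drops to a single bond, which leaves an amide group on the right. C5-C1 rises to a double bond and C1-C6 drops to a single bond, so the aryl ring now stands on an alkene carbon. At the saddle point the reacting atoms form a ring of six atoms, in a chair shape.

The saddle point and the minima on both sides were optimised at B3LYP-D3(BJ)/def2-SVP in gas phase. Every other level in these notes is a single point on those geometries. Open questions: how high is the barrier at each level, how much energy separates reactant and product, and how far apart do the numbers lie?

Convention for these notes: what follows is electronic energy at B3LYP-D3(BJ)/def2-SVP in the gas phase, with each barrier counted from the reactant at its lowest located minimum, wherever nothing else is named. For the saddle point, the calculation finds a barrier that comes to 32.8 kcal/mol above the reactant at its lowest located minimum, in electronic energy at B3LYP-D3(BJ)/def2-SVP in the gas phase. Now the single points on the same structures. The first of them has a barrier that comes to 34.7 kcal/mol above the reactant at its lowest located minimum, in electronic energy at B3LYP/6-31G(d)//B3LYP-D3(BJ)/def2-SVP in the gas phase. Its partner on the same basis set has a barrier that comes to 31.3 kcal/mol above the reactant at its lowest located minimum, in electronic energy at B3LYP-D3(BJ)/6-31G(d)//B3LYP-D3(BJ)/def2-SVP in the gas phase. Changing the name of the method, the next entry is a barrier that comes to 39.5 kcal/mol above the reactant at its lowest located minimum, in electronic energy at M06-2X/6-311+G(d,p)//B3LYP-D3(BJ)/def2-SVP in the gas phase. The remaining single point has a barrier that comes to 40.3 kcal/mol above the reactant at its lowest located minimum, in electronic energy at M06-2X/def2-TZVP//B3LYP-D3(BJ)/def2-SVP in the gas phase.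

Now the product end of the step, in the same order. The optimised minima give a reaction energy of -22.1 kcal/mol between the reactant and the product, each at its lowest located minimum, in electronic energy at B3LYP-D3(BJ)/def2-SVP in the gas phase. Next on the list stands a reaction energy of -22.6 kcal/mol between the reactant and the product, each at its lowest located minimum, in electronic energy at B3LYP/6-31G(d)//B3LYP-D3(BJ)/def2-SVP in the gas phase. After that comes a reaction energy of -20.7 kcal/mol between the reactant and the product, each at its lowest located minimum, in electronic energy at B3LYP-D3(BJ)/6-31G(d)//B3LYP-D3(BJ)/def2-SVP in the gas phase. The entry that follows is a reaction energy of -19.2 kcal/mol between the reactant and the product, each at its lowest located minimum, in electronic energy at M06-2X/6-311+G(d,p)//B3LYP-D3(BJ)/def2-SVP in the gas phase. The list closes with a reaction energy of -18.8 kcal/mol between the reactant and the product, each at its lowest located minimum, in electronic energy at M06-2X/def2-TZVP//B3LYP-D3(BJ)/def2-SVP in the gas phase.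

Back to the saddle point, for the shifts in the barrier, each measured from the level of the geometry and taken in the same order once again. Taking them in turn, set against B3LYP-D3(BJ)/def2-SVP, B3LYP/6-31G(d)//B3LYP-D3(BJ)/def2-SVP raises the barrier, counted from the reactant at its lowest located minimum, by 1.9 kcal/mol; both barriers are in electronic energy in the gas phase. Next, set against B3LYP-D3(BJ)/def2-SVP, B3LYP-D3(BJ)/6-31G(d)//B3LYP-D3(BJ)/def2-SVP lowers the barrier, counted from the reactant at its lowest located minimum, by 1.5 kcal/mol; both barriers are in electronic energy in the gas phase. Then, set against B3LYP-D3(BJ)/def2-SVP, M06-2X/6-311+G(d,p)//B3LYP-D3(BJ)/def2-SVP raises the barrier, counted from the reactant at its lowest located minimum, by 6.7 kcal/mol; both barriers are in electronic energy in the gas phase. Finally, set against B3LYP-D3(BJ)/def2-SVP, M06-2X/def2-TZVP//B3LYP-D3(BJ)/def2-SVP raises the barrier, counted from the reactant at its lowest located minimum, by 7.5 kcal/mol; both barriers are in electronic energy in the gas phase.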